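Which bonds, named by their atom labels, have to be made and broken in `COC[C:9]1=[CH:5][CH2:8][N:4]=[N:3][C@H:1]1C>>COC/[C:9]([CH:5]=[CH2:8])=[CH:1]\C.[N:4]#[N:3]`? The step drawn here, read from left to right, is a retro-Diels-Alder loss of dinitrogen from a 3,6-dihydropyridazine to a diene. Two bonds break: C8-N4 and C1-N3. Each is a single bond from a ring carbon to a ring nitrogen, and between them they cut the ring in two places. And what is made? You will find no bond here between atoms that are apart in the reactant. The remaining changes all lie in bonds that are already there. C8-C5 rises to a double bond, C9-C1 rises to a double bond, and N3-N4 rises to a triple bond. C5-C9 drops to a single bond.

Now look at the reactant. It is a six-membered ring, running C1, N3, N4, C8, C5, C9 and back to C1. Which ring atoms share a double bond? N3 shares one with N4, and C5 shares the other with C9. What does each reacting atom carry? C1 carries a hydrogen and a methyl group, and it is the one stereocentre of the molecule, with its configuration drawn. C8 is a methylene group with two hydrogens. C5 carries one hydrogen. C9 carries no hydrogen; its substituent is the methoxymethyl group, joined through its methylene carbon. N3 and N4 carry nothing beyond their ring bonds.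

What comes out? Two molecules, and the ring is gone. N3 and N4 leave as dinitrogen, bound to each other alone. The other product is an open chain of four carbons with the new double bonds C8-C5 and C9-C1 at its two ends, and C8 is now a terminal methylene end. C1 keeps its hydrogen and methyl group, and in place of its stereocentre stands a double bond of drawn geometry, with that methyl group on the same side as the methoxymethyl group on C9.

Counted from the reactant at its lowest located minimum; in this class one molecule passes through the saddle point; all at B3LYP-D3(BJ)/def2-SVP, geometries and harmonic frequencies too, as an ideal gas at 298.15 K and 1 atm. A Gibbs free energy of activation adds to the electronic barrier the changes in zero-point energy, thermal enthalpy and, times minus the temperature, entropy. The barrier goes from 8.4 kcal/mol in electronic energy to 6.8 kcal/mol in free energy: by -1.6 kcal/mol. The entropy term alone comes to -0.1 kcal/mol: a single molecule keeps its translation and nearly all its rotation on the way to the saddle point. Over 337 counted reactions of the class: a median of -1.9 kcal/mol, -2.3 kcal/mol to -1.3 kcal/mol for four in five; here it lies inside that range. Taking 1.9 kcal/mol off the electronic barrier of each of these reactions gave the one in free energy to within 0.6 kcal/mol in at least four cases in five: the margin to keep. For this reaction the median correction gives 6.5 kcal/mol, the computed barrier 6.8 kcal/mol: a gap of 0.3 kcal/mol, inside the margin.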